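The forecaster pictured a five-membered ring that would fall apart in one step. The drawing supports a plain reading: `O=[c:1]1[o:7][c:2](-c2ccco2)[n:4][s:8]1` has a ring made of C1, O7, C2, N4 and S8, with a carbonyl oxygen outside the ring on C1 and a furan ring on C2. C2-O7 and S8-C1 break, and the products are `O=C=O` and `[S-:8][N+:4]#[C:2]c1ccco1`. The furan ring stays attached to C2 in the second product.

The forecaster reasoned that the fragment holding C1 and O7 would already look like carbon dioxide, and that this should strongly drive the reaction. The other fragment should have more reorganizing to do, since C2-N4 would have to contract toward a triple bond. The forecaster argued that the furan should help by conjugating with the developing nitrile carbon. The forecaster judged the nitrile sulfide to be a high-energy product, and it reasoned that the electronic driving force would be modest. The forecaster concluded that the transition state would be central.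

For the height of the barrier, the forecaster thought that this kind of ring breakup would need fairly vigorous heating, and that the furan should lower the barrier slightly. At the saddle point, the forecaster reasoned that S8-C1 would stretch further in absolute terms, since it should start longer and softer and since sulfur should carry charge well. The forecaster expected C2-O7 to start shorter and to stretch less, and it judged that both bonds would have made comparable fractional progress.

Now for what a chemist can take from the calculation. What follows is electronic energy at ωB97M-V/def2-TZVP on geometries from B3LYP-D3(BJ)/def2-SVP in the gas phase wherever nothing else is named, with each barrier counted from the minimum at the reactant end of the path. The calculation puts the climb out of the ring at a barrier of 43.3 kcal/mol in electronic energy above the minimum at the reactant end of the path at ωB97M-V/def2-TZVP//B3LYP-D3(BJ)/def2-SVP in the gas phase. The blind forecast of 33.0 kcal/mol for the barrier in electronic energy above the minimum at the reactant end of the path at ωB97M-V/def2-TZVP//B3LYP-D3(BJ)/def2-SVP in the gas phase came out 10.3 kcal/mol too low. Set against that climb stands a 17.6 kcal/mol reaction energy in electronic energy between the minima at the two ends of the path at ωB97M-V/def2-TZVP//B3LYP-D3(BJ)/def2-SVP in the gas phase. At this level the step runs uphill between those minima, against the forecaster's guess of a modest driving force. The path has a single stage.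

Next, the two ring bonds that break. The optimised ring starts with C2-O7 measuring 1.37 Å at the reactant end of the path; next comes C2-O7 measuring 2.03 Å at the transition state. The forecast of 1.95 Å for C2-O7 came out 0.08 Å too short, which counts as a hit. On the sulfur side, the ring starts with S8-C1 measuring 1.79 Å at the reactant end of the path, and next comes S8-C1 measuring 2.22 Å at the transition state. The forecast of 2.35 Å for S8-C1 came out 0.13 Å too long, which counts as a hit. The guess that S8-C1 would stretch further does not hold, though: it stays the longer bond, but C2-O7 lengthens more.

Lengths are only part of what a chemist wants to know about a breaking ring. For the electronic side, charges are IAO charges and bond orders are Wiberg bond orders in the IAO basis, at B3LYP-D3(BJ)/def2-SVP. The carbon that leaves in carbon dioxide starts with a charge of 0.37 e on C1 at the reactant end of the path, and next comes a charge of 0.52 e on C1 at the transition state. Its oxygen partner starts with a charge of -0.30 e on O7 at the reactant end of the path, and next comes a charge of -0.42 e on O7 at the transition state.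

The saddle point itself has C2-O7 with a bond order of 0.28 and S8-C1 with a bond order of 0.51. Two of the bonds that stay in the fragments appear there as C2-N4 with a bond order of 2.21 and C1-O7 with a bond order of 1.55. C2-O7 has made 73% of its change in bond order, and S8-C1 has made 51% of its change in bond order. The two breaking bonds have made 62% of their change in bond order on average. C2-O7 is further along than S8-C1 at the transition state. Their progress is less even than the forecaster expected. As for where the saddle point sits on the path, the blind forecast that the transition state would be central does not hold: the saddle point is late.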